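`c1ccc(-[c:4]2[n:1][n:2][n:8](-c3ccoc3)[n:6]2)cc1`

Start with what sits where. You have a five-membered ring of one carbon and four nitrogens. A phenyl group stands on the carbon, C4, and a furan ring stands on N8. N6 links C4 to N8, while the bonded pair N1 and N2 links them the other way round the ring.

Here is the step as drawn: `c1ccc(-[c:4]2[n:1][n:2][n:8](-c3ccoc3)[n:6]2)cc1>>c1ccc([C:4]#[N+:6][N-:8]c2ccoc2)cc1.[N:1]#[N:2]`.

The step drawn here, read from left to right, is a loss of dinitrogen from a 2,5-disubstituted tetrazole to a nitrile imine.

Which bonds go? Two break, C4-N1 and N8-N2. N1 and N2 leave as dinitrogen. What remains is the chain of C4, N6 and N8, with the phenyl group and the furan ring at its two ends, a positive formal charge on N6 and a negative one on N8.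

What would you expect from that alone? The forecaster reasoned that the main cost would be breaking up an aromatic ring. It judged this ring to be kinetically robust. It thought the two aryl groups would help the product more than the transition state. On the products, the forecaster reasoned that the triple bond of dinitrogen would repay part of the cost of the ring. It also thought the nitrile imine would be a high-energy dipole. The forecaster assumed that electronic energies would give no help from the released gas. It expected the step to end uphill.

Now you need numbers, and a convention for them. Unless something else is named, an energy here is an electronic energy at ωB97M-V/def2-TZVP on geometries from B3LYP-D3(BJ)/def2-SVP in the gas phase, and a barrier is counted from the reactant at its lowest located minimum.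

How high is the saddle point? The calculation finds a 47.5 kcal/mol barrier in electronic energy above the reactant at its lowest located minimum at ωB97M-V/def2-TZVP//B3LYP-D3(BJ)/def2-SVP in the gas phase. The blind forecast of 42.0 kcal/mol for the barrier in electronic energy above the reactant at its lowest located minimum at ωB97M-V/def2-TZVP//B3LYP-D3(BJ)/def2-SVP in the gas phase was 5.5 kcal/mol too low.

Where else can you start the count? The path has a starting point of its own, which gives a 47.5 kcal/mol barrier in electronic energy above the minimum at the reactant end of the path at ωB97M-V/def2-TZVP//B3LYP-D3(BJ)/def2-SVP in the gas phase.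

Now keep the geometries and change the level. With the saddle point and the minima on both sides kept as optimised at B3LYP-D3(BJ)/def2-SVP, the barrier in electronic energy above the reactant at its lowest located minimum in the gas phase comes to 39.1 kcal/mol at B3LYP-D3(BJ)/def2-SVP, 45.4 kcal/mol at M06-2X/6-311+G(d,p), 47.9 kcal/mol at PBE0-D3(BJ)/def2-SVP, 50.6 kcal/mol at ωB97X-D/def2-SVP and 47.5 kcal/mol at ωB97M-V/def2-TZVP. Take the shifts in turn. Set against B3LYP-D3(BJ)/def2-SVP, M06-2X/6-311+G(d,p)//B3LYP-D3(BJ)/def2-SVP raises the barrier, counted from the reactant at its lowest located minimum, by 6.3 kcal/mol, both in electronic energy in the gas phase. Next, set against B3LYP-D3(BJ)/def2-SVP, PBE0-D3(BJ)/def2-SVP//B3LYP-D3(BJ)/def2-SVP raises the barrier, counted from the reactant at its lowest located minimum, by 8.8 kcal/mol, both in electronic energy in the gas phase. Last, set against B3LYP-D3(BJ)/def2-SVP, ωB97X-D/def2-SVP//B3LYP-D3(BJ)/def2-SVP raises the barrier, counted from the reactant at its lowest located minimum, by 11.5 kcal/mol, both in electronic energy in the gas phase.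

Where does the step lead? The path ends at a 22.0 kcal/mol reaction energy in electronic energy between the minima at the two ends of the path at ωB97M-V/def2-TZVP//B3LYP-D3(BJ)/def2-SVP in the gas phase. You also get a 19.4 kcal/mol reaction energy in electronic energy between the minima at the two ends of the path at B3LYP-D3(BJ)/def2-SVP in the gas phase. The separate molecules show a 24.3 kcal/mol reaction energy in electronic energy between the separate, relaxed molecules of the two sides at ωB97M-V/def2-TZVP//B3LYP-D3(BJ)/def2-SVP in the gas phase. The blind forecast of 21.0 kcal/mol for the reaction energy in electronic energy between the separate, relaxed molecules of the two sides at ωB97M-V/def2-TZVP//B3LYP-D3(BJ)/def2-SVP in the gas phase was 3.3 kcal/mol too low.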